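`C/[N+:6]([CH2-:3])=[CH:2]/C.c1cncc(C[C:1]#[CH:4])c1`

Let us begin with the ring of five atoms in which the bonds change: C2, N6 and C3 come from one molecule, C1 and C4 from the other. Take `C/[N+:6]([CH2-:3])=[CH:2]/C`: N6 carries a methyl group and is bonded to two further carbons, C3, a methylene end, and C2, which bears a methyl group of its own and a double bond to N6. Take `c1cncc(C[C:1]#[CH:4])c1`: C1 and C4 share a triple bond, C1 holds the methylene link to the pyridine ring, and C4 holds a single hydrogen.

Now we look at the ends. C2 and C3 are the two carbons that must reach the triple bond, and C1 and C4 are the two carbons that receive them. Each of C2 and C3 has a choice of partner, yet once C2 has taken one alkyne carbon, C3 is left with the other. That gives us a fork with two branches.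

One branch is the substituted carbon at substituted carbon path, `C/[N+:6]([CH2-:3])=[CH:2]/C.c1cncc(C[C:1]#[CH:4])c1>>C[N:6]1[CH2:3][CH:4]=[C:1](Cc2cccnc2)[C@H:2]1C`. Here C2-C1 forms and C3-C4 forms, and the ring closes to `C[C@@H]1C(Cc2cccnc2)=CCN1C`, with the methyl-bearing carbon bonded directly to the carbon that holds the pyridine arm. The other branch is the substituted carbon at unsubstituted carbon path, `C/[N+:6]([CH2-:3])=[CH:2]/C.c1cncc(C[C:1]#[CH:4])c1>>C[N:6]1[CH2:3][C:1](Cc2cccnc2)=[CH:4][C@@H:2]1C`. Here C2-C4 forms and C3-C1 forms, and the ring closes to `C[C@H:2]1[CH:4]=[C:1](Cc2cccnc2)[CH2:3][N:6]1C`, where C4, with its hydrogen, stands between C2 and C1. On each branch C2-N6 drops to a single bond, and C1-C4 stands as a double bond in the five-membered ring of the product.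

One convention for what comes next: by bond order is meant the Wiberg bond order in the IAO basis, at B3LYP-D3(BJ)/def2-SVP. At each transition state, how far have the two new bonds come? Does one of the pair run ahead of its partner, or do they move as a pair? What barrier does each path have, and can we tell the branches apart by it? And what about the two products?

We start on the substituted carbon at substituted carbon path. C2-C1 has made 20% of its change in bond order at the transition state of the substituted carbon at substituted carbon path, and C3-C4 has made 21% of its change in bond order. Set side by side on this path, C3-C4 and C2-C1 are about equally far along at the transition state of the substituted carbon at substituted carbon path. Now we put the same question to the substituted carbon at unsubstituted carbon path, where the partners of C2 and C3 are swapped. C2-C4 has made 21% of its change in bond order at the transition state of the substituted carbon at unsubstituted carbon path, and C3-C1 has made 20% of its change in bond order. For this pair, C2-C4 and C3-C1 are about equally far along at the transition state of the substituted carbon at unsubstituted carbon path. And where on the way to the products do these saddle points stand? In the calculation, the transition state is early in both paths.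

Now we turn to energies. Unless the sentence names something else, read every energy as electronic energy at ωB97M-V/def2-TZVP on geometries from B3LYP-D3(BJ)/def2-SVP in the gas phase and every barrier as measured from the separated molecules. Both branches start from the two molecules we drew at the top of the board. The calculation has it that the barrier in electronic energy above the separated molecules at ωB97M-V/def2-TZVP//B3LYP-D3(BJ)/def2-SVP in the gas phase on the substituted carbon at unsubstituted carbon path, 0.1 kcal/mol, and that on the substituted carbon at substituted carbon path, -0.6 kcal/mol, are about the same. Written as a gap, the barrier in electronic energy above the separated molecules at ωB97M-V/def2-TZVP//B3LYP-D3(BJ)/def2-SVP in the gas phase of the substituted carbon at substituted carbon path and that of the substituted carbon at unsubstituted carbon path lie 0.7 kcal/mol apart, which counts as about the same. What do we write beside the fork? The substituted carbon at substituted carbon path and the substituted carbon at unsubstituted carbon path lie too close to name a winner.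

Do the two transition states differ in how far their bonds have come? The two paths are about the same in the mean share of their change in bond order that the two forming bonds have made and the synchronicity, all at the transition state. Next we go to the other end of each branch, the two ring products. The reaction energy in electronic energy between the separate, relaxed molecules of the two sides at ωB97M-V/def2-TZVP//B3LYP-D3(BJ)/def2-SVP in the gas phase on the substituted carbon at unsubstituted carbon path, -87.1 kcal/mol, and that on the substituted carbon at substituted carbon path, -87.5 kcal/mol, are about the same. One comparison of the barriers remains for the board: the barrier in electronic energy above the separated molecules at B3LYP-D3(BJ)/def2-SVP in the gas phase on the substituted carbon at unsubstituted carbon path, -2.8 kcal/mol, and that on the substituted carbon at substituted carbon path, -3.6 kcal/mol, are about the same.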